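`C[C:2](=[C:9]=O)[C@H:3](C)N`

The atoms at which the bonds change, C2, C9, C3 and H3, form a ring of four atoms at the transition state. In the reactant `C[C:2](=[C:9]=O)[C@H:3](C)N` C2 carries a methyl group and is joined by a double bond to the carbonyl carbon C9, which in turn is doubly bonded to oxygen. C2 is also bonded to C3, the carbon that bears a methyl group, the amino group and H3. In the product `C[C@H:2]1[C:9](=O)[C@:3]1(C)N` C2, C9 and C3 make up a three-membered ring that keeps the carbonyl oxygen on C9, and the former H3 now stands on C2.

Reading one structure against the other gives the list of changes. C3-C9 forms, and with it the carbon ring closes. C3-H3 breaks and C2-H3 forms, so the hydrogen passes from one carbon to its neighbour. C2-C9 drops to a single bond. The drawn structures leave several things open. Does the ring closure run alongside the hydrogen shift, or are the two separated along the path? Where on the path does the transition state lie? How high is the barrier?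

Two conventions are needed for what comes next. Throughout, by bond order is meant the Wiberg bond order in the IAO basis, by charge the IAO charge. Further, energies are given in electronic energy at B3LYP-D3(BJ)/def2-SVP in the gas phase, unless something else is named, and a barrier is counted from the minimum at the reactant end of the path.

At the reactant end of the path, the quantities to look at are the distance between C3 and C9 and the state of the bond that holds H3 on C3. In the optimised path, 2% into the stretch of the path in which the bonds change, the electronic energy at B3LYP-D3(BJ)/def2-SVP in the gas phase stands at 33.3 kcal/mol above the minimum at the reactant end of the path; C2-H3 is 2.27 Å long (bond order 0.00), C3-C9 is 2.15 Å long (0.17), C3-H3 is 1.09 Å long (0.93).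

The next thing to look at is the hydrogen itself: how long are its bonds to the two carbons once the carbon ring has come close to its final length? The calculation finds that 75% into that stretch the energy stands at 67.8 kcal/mol; C2-H3 is 1.61 Å long (bond order 0.21), C3-C9 is 1.55 Å long (0.85), C3-H3 is 1.18 Å long (0.71).

This point is close to the top of the profile, as the transition state lies at 77% of the stretch of the path in which the bonds change. On the question of sequence, along the path C3-H3 lags behind C3-C9, and along the path C2-H3 lags behind C3-C9. How the path as a whole is shaped is settled as well: along the path the bonds change in one stage.

What remains is the height of the profile. The path itself yields a barrier in electronic energy above the minimum at the reactant end of the path at B3LYP-D3(BJ)/def2-SVP in the gas phase that comes to 67.8 kcal/mol. A single-point energy on the same geometries gives a barrier in electronic energy above the minimum at the reactant end of the path at ωB97M-V/def2-TZVP//B3LYP-D3(BJ)/def2-SVP in the gas phase that comes to 68.2 kcal/mol.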